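Read the drawing for what sits at the reacting atoms: `C[C:5](C)=[N+:1]=[N-:3].C1CC[C:7](=[S:6])CC1>>C[C:5]1(C)[N:1]=[N:3][C:7]2(CCCCC2)[S:6]1`. The step drawn here, read from left to right, is a 1,3-dipolar cycloaddition of a diazo compound to a thiocarbonyl group.

Start with the diazo compound, `C[C:5](C)=[N+:1]=[N-:3]`. Its carbon, C5, carries two methyl groups and no hydrogen. C5 is double-bonded to N1, which bears the formal plus charge, and N1 is double-bonded to N3, the end atom, which bears the formal minus charge and nothing else. The other molecule, `[S:6]=[C:7]1CCCCC1`, is a six-membered carbon ring with a thiocarbonyl group. Its ring carbon C7 holds S6 by a double bond, and S6 is an end atom with nothing further on it. On either side of C7 stands a methylene group of the ring, so the two carbon groups on C7 are tied back into one ring. Neither reacting carbon bears a hydrogen, and each has plain carbon groups as its substituents.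

Now match the ends. Two bonds form: C5-S6 joins the dimethyl carbon to the sulfur, and N3-C7 joins the end nitrogen to the ring carbon. So the carbon of the diazo compound takes the sulfur, and the end nitrogen takes the thiocarbonyl carbon. C5-N1 drops to a single bond, and S6-C7 drops to a single bond. Nothing leaves: every atom on the left is found on the right. The formal charges on N1 and N3 are absent from the product as drawn, `C[C:5]1(C)[N:1]=[N:3][C:7]2(CCCCC2)[S:6]1`, where N1 and N3 stand joined by a double bond.

Read around the new ring of the product: C5, N1, N3, C7, S6, five atoms, closed by the two new bonds. C7 belongs to this ring and to the six-membered carbon ring, so the product is a spiro compound. C5 ends up bearing its two methyl groups, N1 and S6, and C7 bears N3, S6 and the two ring methylene groups. At the saddle point the reacting atoms form a ring of five atoms. How far have the two new bonds come at that point, and how does this step stand among its like?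

At B3LYP-D3(BJ)/def2-SVP in the gas phase: electronic energies, counted from the complex of the two partners; a bond's progress is the share made of its change in Wiberg bond order between the path's two ends. 4.3 kcal/mol up to the saddle point, -27.5 kcal/mol from end to end of the path. At the saddle point C5-S6 measures 2.56 Å (bond order 0.26) and N3-C7 measures 2.24 Å (bond order 0.29). The 64 steps of its class, computed alike, have a median of 32% for how far the two forming bonds have come at the saddle point, and eight of ten lie between 27% and 37%; here it is 26% on the mean: this step lies at the lower edge of that span, within a point of its end. Cut in two at their median reaction energy, -21.1 kcal/mol, these steps part so: the more downhill half has its saddle points at a median of 28%, the other half at 36%: in this class the bonds have come less far at the saddle points of the more downhill steps; this step is of the more downhill half. Three classes computed alike, in the order of their median reaction energies, each with that median and with the median of how far the bonds have come at its saddle points: 207 steps of the kind a 1,3-dipolar cycloaddition of a nitrile ylide to an alkyne: -86.8 kcal/mol, 19%; this step's own class, 64 steps: -21.1 kcal/mol, 32%; 51 steps of the kind a ring opening of an aziridine to an azomethine ylide: -1.2 kcal/mol, 58%. Eight of ten or more of the steps of this step's class keep within 5 points of its median; allow for as much on a next step of the class; less far the more downhill that next step is. B3LYP-D3(BJ)/def2-SVP puts this step's reaction energy too high: on the same geometries ωB97M-V/def2-TZVP gives -36.0 kcal/mol. At ωB97M-V/def2-TZVP the median reaction energy for this step's class would be about -29 kcal/mol in place of -21.1 kcal/mol. At ωB97M-V/def2-TZVP the median reaction energy for the ring opening of an aziridine to an azomethine ylide would be about +7 kcal/mol in place of -1.2 kcal/mol, so over half of the steps counted for it are uphill, not downhill.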